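Look at the starting molecule with me, `C[C@H:3]1[C@H:4](C)[S:1]1(=O)=O`. What sits on the reacting atoms? S1 carries two doubly bonded oxygens and closes a ring of three atoms with C3 and C4. Each of these two carbons bears one methyl group and one hydrogen. That is all there is to the molecule.

Now read across the arrow: `C[C@H:3]1[C@H:4](C)[S:1]1(=O)=O>>C/[CH:3]=[CH:4]/C.O=[S:1]=O`. What has to happen? C3-S1 breaks and C4-S1 breaks, so the sulfur leaves with its two oxygens as `O=S=O`. What remains of the ring is C3-C4, which rises to a double bond, and the hydrocarbon left over is `C/C=C/C`, with one methyl group at each end of the new double bond. One molecule has become two.

You have the step; now you need a height for it, and a height always belongs to some level of theory. A word on conventions before any energy is named: what follows is electronic energy at B3LYP-D3(BJ)/def2-SVP in the gas phase wherever nothing else is named, with each barrier counted from the reactant at its lowest located minimum. The saddle point and the minima on both sides were optimised at B3LYP-D3(BJ)/def2-SVP, and every other level is a single point on those structures.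

Here are the questions to carry along. How high is the barrier at the level that found the geometries? What do the other two levels give for the same saddle point? And how far does each of them stand from the first?

Take the barriers in order of the levels' names. At the geometry's own level the calculation finds a barrier of 20.6 kcal/mol in electronic energy above the reactant at its lowest located minimum at B3LYP-D3(BJ)/def2-SVP in the gas phase. For the second level you get a barrier of 22.2 kcal/mol in electronic energy above the reactant at its lowest located minimum at B3LYP/6-31G(d)//B3LYP-D3(BJ)/def2-SVP in the gas phase. The third single point yields a barrier of 25.0 kcal/mol in electronic energy above the reactant at its lowest located minimum at B3LYP-D3(BJ)/def2-TZVP//B3LYP-D3(BJ)/def2-SVP in the gas phase.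

What about the energy of the whole step? Computed in the same order, the values are a reaction energy of -23.2 kcal/mol in electronic energy between the separate, relaxed molecules of the two sides at B3LYP-D3(BJ)/def2-SVP in the gas phase, then a reaction energy of -26.2 kcal/mol in electronic energy between the separate, relaxed molecules of the two sides at B3LYP/6-31G(d)//B3LYP-D3(BJ)/def2-SVP in the gas phase, and finally a reaction energy of -18.6 kcal/mol in electronic energy between the separate, relaxed molecules of the two sides at B3LYP-D3(BJ)/def2-TZVP//B3LYP-D3(BJ)/def2-SVP in the gas phase.

Now the shifts, same order. Set against B3LYP-D3(BJ)/def2-SVP, B3LYP/6-31G(d)//B3LYP-D3(BJ)/def2-SVP raises the barrier, counted from the reactant at its lowest located minimum, by 1.6 kcal/mol, both in electronic energy in the gas phase. Set against B3LYP-D3(BJ)/def2-SVP, B3LYP-D3(BJ)/def2-TZVP//B3LYP-D3(BJ)/def2-SVP raises the barrier, counted from the reactant at its lowest located minimum, by 4.4 kcal/mol, both in electronic energy in the gas phase.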